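In `CC(C)[C:1](/[CH:7]=[N:2]/C)=[N+:8]=[N-:4]>>CC(C)[c:1]1[cH:7][n:2](C)[n:4][n:8]1`, an isopropyl group sits on C1, which also carries the diazo unit, N8 and then N4, and is bonded to C7. C7 bears one hydrogen and is drawn double-bonded to N2, and N2 carries a methyl group. The step drawn here, read from left to right, is a ring closure of an alpha-diazoimine to a 1,2,3-triazole. The reactant is an open chain with two formal charges, positive on N8 and negative on the terminal N4. The five atoms N4, N8, C1, C7 and N2 run in that sequence, and the one bond drawn as new joins the two ends: N2-N4 forms. C7-C1, a single bond in the reactant, gains double-bond character, and N2-C7 and C1-N8 each drop to a single bond. The product is a neutral five-membered ring in which N2 is bonded to N4, C7 and its methyl group. Both barriers are electronic energies in the gas phase, counted from the reactant at its lowest located minimum, on geometries from B3LYP-D3(BJ)/def2-SVP. The barrier of this step: 10.1 kcal/mol at B3LYP/def2-SVP; 10.3 kcal/mol at B3LYP-D3(BJ)/def2-SVP; the move, +0.2 kcal/mol. That move has a median of -0.6 kcal/mol in its class (80 steps computed alike) and runs from -1.1 kcal/mol to +0.1 kcal/mol in eight of ten: this step lies over the upper end of that span. The class moves by -0.6 kcal/mol in the median, by less than its allowance; on a single step the median may help or not; what carries over to a next step computed alike is the barrier at B3LYP/def2-SVP plus the class's median, with an allowance of 0.7 kcal/mol, as an estimate of the barrier at B3LYP-D3(BJ)/def2-SVP: of the steps counted, eight of ten or more bear that out. With nothing added this step's barriers at B3LYP/def2-SVP and at B3LYP-D3(BJ)/def2-SVP lie 0.2 kcal/mol apart; the sum with the median, 9.5 kcal/mol, is 0.8 kcal/mol off, outside the allowance; on this step the median added makes the miss larger, not smaller. The 80 steps counted include this step.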